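Let us start with `C[C:4]#[C:2][NH:5][CH:1](N)[CH3:6]` as it stands on the board. C1 carries four things: a hydrogen, an amino group, the methyl carbon C6 and the nitrogen N5. N5 has one hydrogen and is bonded on its other side to C2, one end of a triple bond. The other end, C4, bears a methyl group of its own. So the chain from C6 runs through C1, N5 and C2 to C4.

Now the product, `C[C:4](=[C-:2]/[NH+:5]=[CH:1]/N)[CH3:6]`. The methyl carbon C6 has left C1 and sits on C4, which now holds two methyl groups. In bond terms, C1-C6 breaks and C6-C4 forms. C2-C4 drops to a double bond, and C1-N5 rises to a double bond. As drawn, C2 ends with a negative formal charge and N5 with a positive one, while the amino group stays on C1 throughout.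

A methyl group travels from one end of that chain to the other, and a neutral molecule becomes one with two formal charges. How high is the saddle point for such a step, and how does the number depend on the level at which we ask? Before any energy goes on the board we fix our convention: barriers are counted from the minimum at the reactant end of the path; unless something else is named they are given in electronic energy, in the gas phase, at B3LYP-D3(BJ)/def2-SVP.

The saddle point and the minima on both sides were optimised at that level, and every other level is a single point on those geometries. Going through the levels by name, we write down that on the geometries optimised at B3LYP-D3(BJ)/def2-SVP, the saddle point's and those of the minima on both sides, the barrier in electronic energy above the minimum at the reactant end of the path in the gas phase comes to 75.9 kcal/mol at B3LYP-D3(BJ)/def2-SVP, 78.3 kcal/mol at B3LYP/def2-SVP, 83.2 kcal/mol at M06-2X/def2-TZVP and 81.4 kcal/mol at ωB97M-V/def2-TZVP.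

What about the energy between the two ends of the path? At the geometry's own level we get a reaction energy in electronic energy between the minima at the two ends of the path at B3LYP-D3(BJ)/def2-SVP in the gas phase that comes to 26.4 kcal/mol. Without the dispersion term the calculation gives a reaction energy in electronic energy between the minima at the two ends of the path at B3LYP/def2-SVP//B3LYP-D3(BJ)/def2-SVP in the gas phase that comes to 27.2 kcal/mol. Next we note a reaction energy in electronic energy between the minima at the two ends of the path at M06-2X/def2-TZVP//B3LYP-D3(BJ)/def2-SVP in the gas phase that comes to 32.7 kcal/mol. The fourth entry is a reaction energy in electronic energy between the minima at the two ends of the path at ωB97M-V/def2-TZVP//B3LYP-D3(BJ)/def2-SVP in the gas phase that comes to 31.6 kcal/mol.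

Now the shifts of the barrier against the geometry's own level, in the same order. For the dispersion term, at B3LYP-D3(BJ)/def2-SVP, in electronic energy, the D3(BJ) dispersion term lowers the barrier, counted from the minimum at the reactant end of the path, by 2.4 kcal/mol. Then, going from B3LYP-D3(BJ)/def2-SVP to M06-2X/def2-TZVP//B3LYP-D3(BJ)/def2-SVP, in electronic energy in the gas phase, raises the barrier, counted from the minimum at the reactant end of the path, by 7.3 kcal/mol. And for the remaining level, going from B3LYP-D3(BJ)/def2-SVP to ωB97M-V/def2-TZVP//B3LYP-D3(BJ)/def2-SVP, in electronic energy in the gas phase, raises the barrier, counted from the minimum at the reactant end of the path, by 5.5 kcal/mol.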